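`C[C@H:7]1[CH:5]=[C:3](c2cc(F)cc(F)c2)[CH2:2][N:8]=[N:1]1>>C/[CH:7]=[CH:5]\[C:3](c1cc(F)cc(F)c1)=[CH2:2].[N:8]#[N:1]`

`C[C@@H:7]1[CH:5]=[C:3](C(=O)C(F)(F)F)[CH2:2][N:8]=[N:1]1>>C/[CH:7]=[CH:5]\[C:3](C(=O)C(F)(F)F)=[CH2:2].[N:8]#[N:1]`

As drawn, from left to right, either reaction is a retro-Diels-Alder loss of dinitrogen from a 3,6-dihydropyridazine to a diene.

The 3,5-difluorophenyl member and the trifluoroacetyl member share one core: a six-membered ring with two adjacent nitrogen atoms joined by a double bond, one carbon-carbon double bond, a methylene carbon and a carbon that carries a methyl group. Going round the ring, N1 is bonded to C7, which bears the methyl group and one hydrogen. C7 is bonded to C5, C5 is double-bonded to C3, and C3 is singly bonded to the methylene carbon C2. C2 is bonded to N8, and N8 is double-bonded to N1, which closes the ring. In both members two bonds break, C7-N1 and C2-N8, and no bond forms between atoms that were apart. C7-C5 rises to a double bond, C3-C2 rises to a double bond, C5-C3 drops to a single bond, and N8-N1 rises to a triple bond. The one group that is changed sits on C3: in one member a 3,5-difluorophenyl ring, attached through a ring carbon, and in the other a trifluoroacetyl group, attached through its carbonyl carbon. C3 carries neither breaking bond, but it is directly bonded to C2, an end of C2-N8. The products are dinitrogen, from N1 and N8, and an open-chain diene with its double bonds at C3-C2 and C7-C5, the methyl group on C7 and the changed group on C3.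

Both kinds of energy rest on the geometries computed at B3LYP-D3(BJ)/def2-SVP, and the harmonic frequencies are computed there too; at 1.0 kcal/mol or less a gap counts as too close to call; the numbers compared are barriers at B3LYP-D3(BJ)/def2-SVP in the gas phase; both members' barriers are counted from the reactant at its lowest located minimum; the free energies are for 298.15 K, each molecule taken as an ideal gas at 1 atm.

The 3,5-difluorophenyl member's barrier stands at 13.7 kcal/mol and the trifluoroacetyl member's at 12.0 kcal/mol in electronic energy, a gap of 1.7 kcal/mol with the trifluoroacetyl member as the lower.

In free energy, the 3,5-difluorophenyl member has a barrier of 11.9 kcal/mol and the trifluoroacetyl member one of 10.3 kcal/mol: the trifluoroacetyl member has the lower barrier, by 1.6 kcal/mol.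

With the change of the kind of energy the 3,5-difluorophenyl member's barrier moves by -1.8 kcal/mol and the trifluoroacetyl member's by -1.7 kcal/mol; the gap, the trifluoroacetyl member's barrier less the 3,5-difluorophenyl member's, goes from -1.7 kcal/mol to -1.6 kcal/mol: a move of 0.1 kcal/mol.

With 315 pairs of 253 reactions of this class counted, the same change of the kind of energy moves a barrier by 1.8 kcal/mol in the median and a pair's gap by 0.4 kcal/mol, sizes without sign; eight of ten gaps move by 0.7 kcal/mol or less; of the 144 pairs whose gap is called in electronic energy, the order in free energy is the same in 120, the reverse in none and too close to call in 24; this pair is among those counted.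

With a further pair of the class in view, take the gap in electronic energy as the estimate of the gap in free energy, usually to within 0.7 kcal/mol; a single barrier is another matter: its median move, 1.8 kcal/mol, is at least twice the gap's, 0.4 kcal/mol; these numbers leave aside how near the harmonic treatment comes to the truth.

Here the gap moves by 0.1 kcal/mol, which is within the allowance of 0.7 kcal/mol; the trifluoroacetyl member has the lower barrier in electronic energy and in free energy alike: the order holds.

How often such an estimate holds was counted on some computed cases of the class; for further cases it may hold less often.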